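Bonds to make and break, on the labels of `C[C:4](C)=[CH:9][CH:7]=O>>C[CH:4](C)[CH:9]=[C:7]=O`: C4-H7 forms, C7-H7 breaks. The bonds that change in this step: a carbon-hydrogen bond forms, a carbon-hydrogen bond breaks, a carbon-carbon single bond becomes a double bond and a carbon-carbon double bond becomes a single bond; the members of its class, steps that start from one molecule, drawn from a public data set and recomputed here, share this pattern. For the class it counts which bonds change and which of them share an atom, nothing else in the molecule; no member has more than 8 non-hydrogen atoms.

The reactant `C[C:4](C)=[CH:9][CH:7]=O` is an aldehyde of five carbons with a carbon-carbon double bond next to the carbonyl group. C7 is the aldehyde carbon: it carries the oxygen, H7 as its one hydrogen, and a single bond to C9. C9 bears one hydrogen of its own and stands between C7 and C4. C4 is the other end of the double bond, with two methyl groups on it and no hydrogen. C4 and C7 share no bond, and H7 has to cross from one to the other over C9. At the saddle point the reacting atoms H7, C4, C9 and C7 form a ring of four atoms. In the product `C[CH:4](C)[CH:9]=[C:7]=O`, a ketene, C7-C9 rises to a double bond and C4-C9 drops to a single bond. C7 now bears no hydrogen, just the oxygen and C9, and C4 bears the former H7 beside its two methyl groups.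

Geometries from B3LYP-D3(BJ)/def2-SVP; on them electronic energies in the gas phase, barriers from the minimum at the reactant end of the path. This step's barrier reads 69.7 kcal/mol at B3LYP-D3(BJ)/def2-SVP and 71.9 kcal/mol at ωB97M-V/def2-TZVP, a move by +2.2 kcal/mol. Over 194 steps of the class, computed alike, that change has a median of +2.6 kcal/mol; its middle eight tenths run from +1.6 kcal/mol to +4.5 kcal/mol: this step lies inside that span. With the median of the class added, the barrier at B3LYP-D3(BJ)/def2-SVP met the one at ωB97M-V/def2-TZVP within 1.9 kcal/mol in eight of ten or more of the counted steps; the same sum and allowance serve for a next step computed alike. With nothing added this step's barriers at B3LYP-D3(BJ)/def2-SVP and at ωB97M-V/def2-TZVP lie 2.2 kcal/mol apart; adding the median gives 72.3 kcal/mol and leaves 0.4 kcal/mol: within the allowance. This step is itself among the 194 steps counted.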